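Let us begin with what sits on the reacting atoms, as drawn on the board. In `O=[C:5]=[CH:8]Br`, C5 stands between the terminal oxygen and C8, with a double bond to each. C8 carries a bromine and one hydrogen. In `COC(=O)[CH:7]=[O:2]`, C7 is the aldehyde carbon. It holds O2 by a double bond, it holds one hydrogen, and next to it stands the ester group. Now the drawn product, `COC(=O)[C@H:7]1[O:2][C:5](=O)[C@@H:8]1Br`. It has a four-membered ring. Walking round that ring, we meet C7, C8, C5 and O2. Two bonds form, C8-C7 and C5-O2. C8-C5 drops to a single bond. C7-O2 drops to a single bond. In the product the bromine stays on C8, the ester group stays on C7, and C5 keeps its terminal oxygen.

What should happen, judging only from these drawings? The forecaster reasoned that C5 would be strongly hungry for a nucleophile, with the bromine adding to that pull. It thought that O2 would be the natural nucleophile, and it judged that the ester-flanked C7 would be a poor nucleophile toward C8. The forecaster concluded that O2 would attack C5 first, and that C8 would then close onto C7. It pictured a single saddle point on a path that would run in two stages. The forecaster reasoned that both partners would be electron-poor and would supply no strong push; it also thought that the bromine and the glyoxylate carbonyl should ease the climb. It expected the transition state to be central, with the first bond partly made and the second barely started.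

We can now put the calculation on the board. What follows is electronic energy at B3LYP-D3(BJ)/def2-SVP in the gas phase wherever nothing else is named, with each barrier counted from the complex of the two partners. Bond orders are Wiberg bond orders in the IAO basis.

We pick one point on the climb and look at the two forming bonds there, each by its length and its bond order. 24% into the stretch of the path in which the bonds change, the electronic energy at B3LYP-D3(BJ)/def2-SVP in the gas phase stands at 19.6 kcal/mol above the complex of the two partners; C8-C7 is 2.35 Å long (bond order 0.20), C5-O2 is 1.98 Å long (0.25).

From that point we go to the top of the climb. How high does it stand? The calculation gives a barrier in electronic energy above the complex of the two partners at B3LYP-D3(BJ)/def2-SVP in the gas phase that comes to 20.7 kcal/mol. Beside it we write a barrier in electronic energy above the complex of the two partners at ωB97M-V/def2-TZVP//B3LYP-D3(BJ)/def2-SVP in the gas phase that comes to 22.9 kcal/mol. The blind forecast of 22.0 kcal/mol for the barrier in electronic energy above the complex of the two partners at B3LYP-D3(BJ)/def2-SVP in the gas phase came out 1.3 kcal/mol too high, which counts as a hit.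

Now we mark the top on the path itself. Where along the stretch does it stand? The transition state lies at 31% of the stretch of the path in which the bonds change. For the place of the saddle point, the blind forecast that the transition state would be central does not hold: judged by how far the bond changes have come, the transition state is early.

Next comes a question about the two new bonds: do they change together or one after the other? We mark one place on the path for each of them. C5-O2 reaches half of its change at 38% of the stretch of the path in which the bonds change. C8-C7 reaches half of its change at 43% of that stretch. As to the sequence of those two, the blind forecast that C5-O2 would change before C8-C7 along the path stays open: the calculation does not settle it. Turning to the course of the whole change, the forecast that the path would run in two stages does not hold: along the path the bonds change in one stage.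

We finish at the product end of the stretch and look once more at the same two bonds. 99% into the stretch of the path in which the bonds change, the electronic energy at B3LYP-D3(BJ)/def2-SVP in the gas phase stands at 15.6 kcal/mol below the complex of the two partners; C8-C7 is 1.60 Å long (bond order 0.94), C5-O2 is 1.39 Å long (0.97).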